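On seeing the two structures, the forecaster pictured a four-centre exchange of groups. The drawn reaction is `C[N:1]=[CH2:7].[H]/N=[C:4](/C)[NH2:2]>>[H]/N=[C:4](/C)[N:1](C)[CH2:7][NH2:2]`. As for the names used below, partner A is `[CH2:7]=[N:1]C`, which bears N1 and C7, and partner B is `[H]/N=[C:4](/C)[NH2:2]`, which bears N2 and C4. Read off the drawing, the bonds C7-N2 and N1-C4 are new bonds, and C4-N2 breaks. The product `[H]/N=[C:4](/C)[N:1](C)[CH2:7][NH2:2]` carries the methyl-bearing nitrogen N1 on C4, and the amino nitrogen N2 now sits on the methylene carbon C7. The four reacting atoms N1, C7, N2 and C4 make up a ring of four atoms at the transition state.

The forecaster reasoned that an exchange through so small a ring should be costly. It thought that the lone pair on N1 would let this nitrogen attack C4 as a nucleophile, and that the lone pair on N2 would likewise let it add to C7. The forecaster argued that the cost of closing the ring would remain, that conjugation at C4 would be given up, and that a strong single bond would have to be stretched. The barrier was therefore expected to lie above those of ordinary additions. On the geometry, the forecaster judged C4 to be the best site for attack and expected the attack of N1 on it to run ahead. The new contact N1-C4 should then be close to a stretched single bond. The forecaster expected C4-N2 to be elongated but still held together, since N2 would be caught by C7 while departing. With one bond thought to be largely made and another partly broken, the forecaster concluded that the transition state would be central.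

The optimised saddle point has N1-C4 measuring 2.04 Å at the transition state, against N1-C4 measuring 1.40 Å at the product end of the path. The blind forecast of 1.65 Å for N1-C4 at the transition state was 0.39 Å too short. The bond to be given up comes next: the calculation finds C4-N2 measuring 1.59 Å, starting from C4-N2 measuring 1.38 Å at the reactant end of the path. On this distance, the blind forecast of 1.95 Å for C4-N2 at the transition state was 0.36 Å too long. The third changing bond appears as C7-N2 measuring 1.61 Å.

How far has each bond come at this point? For what follows, the charges are IAO charges and the bond orders are of Wiberg's kind, in the IAO basis, at B3LYP-D3(BJ)/def2-SVP. In these terms C7-N2 has covered 74% of the way to its product bond order at the transition state, while N1-C4 has covered 31% of the way to its product bond order and C4-N2 has covered 34% of the way to its product bond order. The forecaster's guess that the attack of N1 on C4 would run ahead does not hold: it is C7-N2 that leads. Over the whole set, the three forming and breaking bonds have made 47% of their change in bond order on average. Concerning the place of the saddle point on the path, the blind forecast that the transition state would be central holds: the saddle point is central.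

The energy remains. By convention, energies are given in electronic energy at ωB97M-V/def2-TZVP//B3LYP-D3(BJ)/def2-SVP in the gas phase, unless something else is named, and a barrier is counted from the complex of the two partners. The climb out of the complex comes out as a 55.0 kcal/mol barrier in electronic energy above the complex of the two partners at ωB97M-V/def2-TZVP//B3LYP-D3(BJ)/def2-SVP in the gas phase. The blind forecast of 40.0 kcal/mol for the barrier in electronic energy above the complex of the two partners at ωB97M-V/def2-TZVP//B3LYP-D3(BJ)/def2-SVP in the gas phase was 15.0 kcal/mol too low.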